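Pair for my notes: `Clc1ccc([C:2]#[N+:8][S-:7])cc1.N#CC[CH:3]=[CH2:4]>>N#CC[C@H:3]1[C:2](c2ccc(Cl)cc2)=[N:8][S:7][CH2:4]1` and `COC(=O)C[C:2]#[N+:8][S-:7].N#CC[CH:3]=[CH2:4]>>COC(=O)C[C:2]1=[N:8][S:7][CH2:4][C@@H:3]1CC#N`.

Taken from left to right as drawn, the one reaction is a 1,3-dipolar cycloaddition of a nitrile sulfide to an alkene and so is the other.

One change separates the two: the group on C2 is a 4-chlorophenyl ring in the 4-chlorophenyl member and a (methoxycarbonyl)methyl group in the (methoxycarbonyl)methyl member.

Left-hand side: two separate molecules. One is the nitrile sulfide, a chain of C2, N8 and S7 with C2 triple-bonded to N8, a formal positive charge on N8 and a formal negative charge on S7. The other is the alkene, with its double bond between C3 and C4.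

Right-hand side: one molecule, with a five-membered ring made of C2, C3, C4, S7 and N8, and no formal charges left.

New bonds on the right: C2-C3 forms, and S7-C4 forms. No pair of bonded atoms comes apart as drawn. C3-C4 drops to a single bond. C2-N8 is drawn triple on the left and double on the right.

Now the changed group. On both sides it sits directly on C2, an atom whose bonds change: on the left on the carbon of the nitrile sulfide, on the right on a ring carbon. In the 4-chlorophenyl member a ring carbon of the arene is the attachment point, and the chlorine stands at the opposite ring position. In the (methoxycarbonyl)methyl member a methylene carbon is the attachment point, and the ester group stands one bond out from it.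

Lower means further towards the negative; at 1.0 kcal/mol or less apart, two reaction energies are too close to call; either member's reaction energy is a difference between the separate, relaxed molecules of the two sides: right-hand side less left-hand side; only the level changes; the reaction energies stay electronic and in the gas phase; the same structures, those optimised at B3LYP-D3(BJ)/def2-SVP, are used at both levels.

At M06-2X/def2-TZVP, -46.8 kcal/mol is computed as the reaction energy of the 4-chlorophenyl member, -49.6 kcal/mol as that of the (methoxycarbonyl)methyl member; the two differ by 2.8 kcal/mol, with the (methoxycarbonyl)methyl member the lower.

The 4-chlorophenyl member's reaction energy at ωB97M-V/def2-TZVP amounts to -52.7 kcal/mol, the (methoxycarbonyl)methyl member's to -55.2 kcal/mol; the two differ by 2.5 kcal/mol, with the (methoxycarbonyl)methyl member the lower.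

Subtracting the 4-chlorophenyl member's reaction energy from the (methoxycarbonyl)methyl member's gives the energy of a formal exchange: the (methoxycarbonyl)methyl member's reaction forwards, the 4-chlorophenyl member's backwards.

The shifts from M06-2X/def2-TZVP to ωB97M-V/def2-TZVP are -5.9 kcal/mol (the 4-chlorophenyl member) and -5.6 kcal/mol (the (methoxycarbonyl)methyl member); that takes the difference from -2.8 kcal/mol to -2.5 kcal/mol: a change of 0.3 kcal/mol.

The count for this class covers 1,131 pairs built from 621 reactions: a reaction energy shifts by 6.0 kcal/mol in the median, a difference by 0.4 kcal/mol (sizes only); eight in ten differences change by 0.8 kcal/mol at most; a lower member is named at M06-2X/def2-TZVP in 890 pairs; at ωB97M-V/def2-TZVP that member stays lower in 823, gives way in none, and the call is too close in 67; this pair is part of that count.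

For a pair of the class that was not counted, take the difference at ωB97M-V/def2-TZVP to be its value at M06-2X/def2-TZVP: within 0.8 kcal/mol of that value eight times out of ten; of the 890 ranked pairs the ranking survives in 823; for a single reaction energy the median shift is 6.0 kcal/mol, two times the difference's 0.4 kcal/mol or more; the 0.8 kcal/mol reflects how the differences scatter, not how accurate either level is.

Held against that rule, this pair's difference changes by 0.3 kcal/mol, within the rule's 0.8 kcal/mol; and the (methoxycarbonyl)methyl member keeps the lower reaction energy from M06-2X/def2-TZVP to ωB97M-V/def2-TZVP.

How often such an estimate holds was counted on some computed cases of the class; for further cases it may hold less often.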